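In `[CH2:3]=[S+:1][O-:5].C[C:9]#[C:4]c1c(F)c(F)c(F)c(F)c1F>>C[C:9]1=[C:4](c2c(F)c(F)c(F)c(F)c2F)[CH2:3][S:1][O:5]1` the bonds to make are C3-C4 and O5-C9, and no bond is broken outright. As drawn, from left to right, this step is a 1,3-dipolar cycloaddition of a sulfine (a thiocarbonyl oxide) to an alkyne.

The sulfine has three heavy atoms in a chain, with S1 in the middle, C3 at one end and O5 at the other. C3 is a methylene end: it carries two hydrogens and is double-bonded to S1. S1 has a formal positive charge. O5 has a formal negative charge and one bond, the one to S1.

The alkyne is internal, with C4 and C9 as the two carbons of the triple bond and no hydrogen on either. C9 carries a methyl group. C4 carries a pentafluorophenyl group, a benzene ring with fluorine on all five positions open to it.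

The pairing as drawn is specific. The carbon end of the sulfine, C3, joins C4, the alkyne carbon with the fluorinated ring. The oxygen end, O5, joins C9, the alkyne carbon with the methyl group. C3-S1 drops to a single bond. C4-C9 is a triple bond in the alkyne and is drawn as a double bond in the product. S1 and O5 are joined by a single line on both sides of the arrow. None of the carbon-fluorine bonds changes as drawn.

New in the product is a five-membered ring closed through C3-C4 and O5-C9, with no formal charges anywhere: C3 is a methylene between C4 and S1, C4 bears the fluorinated ring, and C9 bears the methyl group and O5.

Both barriers are electronic energies in the gas phase, counted from the separated molecules, on geometries from B3LYP-D3(BJ)/def2-SVP. This step's barrier is 12.0 kcal/mol at B3LYP-D3(BJ)/def2-SVP and 22.0 kcal/mol at ωB97M-V/def2-TZVP: it moves by +10.0 kcal/mol. In its class, 511 steps computed alike, the same change comes to +10.6 kcal/mol in the median and to between +9.5 kcal/mol and +11.7 kcal/mol in eight of ten: this step lies inside that span. Add the class's median to a barrier at B3LYP-D3(BJ)/def2-SVP: in eight of ten or more of these steps the sum lay within 1.1 kcal/mol of the barrier at ωB97M-V/def2-TZVP; on a next step of the class allow for as much. This step's own sum, 22.6 kcal/mol, misses its barrier at ωB97M-V/def2-TZVP by 0.6 kcal/mol: within the allowance.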